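What exactly is "the barrier" of this step, when one saddle point seems to carry several numbers?

Look at the ring of six atoms in which the bonds change, in the step as drawn: `C[C:6]([CH:4]=[CH2:5])=[CH2:2].CN(C)C(=O)[C:3]#[C:7]C(F)(F)F>>CN(C)C(=O)[C:3]1=[C:7](C(F)(F)F)[CH2:2][C:6](C)=[CH:4][CH2:5]1`. C2, C6, C4 and C5 belong to `[CH2:5]=[CH:4][C:6](=[CH2:2])C`, and C3 and C7 belong to `CN(C)C(=O)[C:3]#[C:7]C(F)(F)F`. C3 bears the dimethylamide group and C7 the trifluoromethyl group. Two bonds form, C5-C3 and C2-C7, and these close the ring. Inside the ring, C4-C6 rises to a double bond, while C5-C4 and C6-C2 each drop to a single bond. C3-C7, drawn triple on the left, is drawn double on the right.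

The step drawn here, read from left to right, is a Diels-Alder reaction with an alkyne as the dienophile. Turning an acyl group about its bond to the alkyne carbon can give more than one saddle point, and only one of them is given here, so its barrier is not shown to be the lowest; a check of eight reactions of amide, aldehyde, trifluoromethyl ketone and diester alkynes (b3lyp-d3bj with def2-svp, up to five starts each) found two to four, the two lowest about the same in height on six, close on two.

Now the questions. How high is the saddle point? From which point is the climb counted? What happens to the figure when the energy method changes, and when a medium surrounds the molecules? Where does the step end?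

Throughout, energies are given in electronic energy at ωB97M-V/def2-TZVP//B3LYP-D3(BJ)/def2-SVP in the gas phase and a barrier is counted from the separated molecules, unless something else is named. The calculation gives this step a barrier of 14.0 kcal/mol at ωB97M-V/def2-TZVP//B3LYP-D3(BJ)/def2-SVP in the gas phase, in electronic energy, above the separated molecules.

From which other point can the climb be counted? The same saddle point carries a barrier of 17.5 kcal/mol at ωB97M-V/def2-TZVP//B3LYP-D3(BJ)/def2-SVP in the gas phase, in electronic energy, above the complex of the two partners. How far apart do the two zeros lie? Counted from the complex of the two partners the barrier in electronic energy at B3LYP-D3(BJ)/def2-SVP in the gas phase is 5.2 kcal/mol higher than counted from the separated molecules. Keep basis-set superposition in mind: with a double-zeta basis, partners that sit close use each other's basis functions, so the complex and the saddle point both come out a few kcal/mol too low relative to the separated molecules.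

Now hold the structures fixed and change only the method that evaluates the energy. The barrier in electronic energy above the separated molecules in the gas phase, always with the saddle point and the minima on both sides as optimised at B3LYP-D3(BJ)/def2-SVP, comes to 7.9 kcal/mol at B3LYP-D3(BJ)/def2-SVP, 14.1 kcal/mol at M06-2X/def2-TZVP, 9.4 kcal/mol at PBE0-D3(BJ)/def2-TZVP, 15.5 kcal/mol at ωB97X-D/def2-TZVP and 14.0 kcal/mol at ωB97M-V/def2-TZVP. Each of these can be read against the method that produced the geometries. First, going from B3LYP-D3(BJ)/def2-SVP to PBE0-D3(BJ)/def2-TZVP//B3LYP-D3(BJ)/def2-SVP, in electronic energy in the gas phase, raises the barrier, counted from the separated molecules, by 1.5 kcal/mol. Next, going from B3LYP-D3(BJ)/def2-SVP to M06-2X/def2-TZVP//B3LYP-D3(BJ)/def2-SVP, in electronic energy in the gas phase, raises the barrier, counted from the separated molecules, by 6.2 kcal/mol. Then, going from B3LYP-D3(BJ)/def2-SVP to ωB97X-D/def2-TZVP//B3LYP-D3(BJ)/def2-SVP, in electronic energy in the gas phase, raises the barrier, counted from the separated molecules, by 7.6 kcal/mol.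

Last comes the surrounding medium. What becomes of the barrier once a continuum replaces empty space? Going from the gas phase to a conductor-like polarizable continuum model of acetonitrile at B3LYP-D3(BJ)/def2-SVP, in electronic energy, moves the barrier, counted from the separated molecules, by 0.0 kcal/mol: the two values count as about the same; going from the gas phase to the SMD (solvation model based on density) continuum model of acetonitrile at B3LYP-D3(BJ)/def2-SVP, in electronic energy, moves the barrier, counted from the separated molecules, by 0.2 kcal/mol: the two values count as about the same. Next, going from the gas phase to a conductor-like polarizable continuum model of toluene at B3LYP-D3(BJ)/def2-SVP, in electronic energy, moves the barrier, counted from the separated molecules, by 0.0 kcal/mol: the two values count as about the same; going from the gas phase to the SMD (solvation model based on density) continuum model of toluene at B3LYP-D3(BJ)/def2-SVP, in electronic energy, moves the barrier, counted from the separated molecules, by 0.2 kcal/mol: the two values count as about the same.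

And where does the step lead? The path has a reaction energy of -68.4 kcal/mol at B3LYP-D3(BJ)/def2-SVP in the gas phase, in electronic energy, between the minima at the two ends of the path. The step shows a reaction energy of -68.5 kcal/mol at ωB97M-V/def2-TZVP//B3LYP-D3(BJ)/def2-SVP in the gas phase, in electronic energy, between the minima at the two ends of the path.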